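In `CO[C:8](=[CH2:7])[N-:2][N+:3]#[C:1]C(F)F>>CO[C:8]1=[N:2][N:3]=[C:1](C(F)F)[CH2:7]1` one bond has to be made, C1-C7, and no bond is drawn as broken outright. As drawn, from left to right, this step is a 1,5-electrocyclisation of an N-vinyl nitrile imine. The open chain runs through C7, C8, N2, N3 and C1, so the new bond joins its two ends. The product, `COC1=NN=C(C(F)F)C1`, is drawn with a five-membered ring.

The other changes lie within the chain. C8-C7 drops to a single bond and N2-C8 rises to a double bond, while C1-N3 is drawn triple in the reactant and double in the product. N2-N3 is drawn single on each side. C8 carries the methoxy group and C1 the difluoromethyl group; the formal negative charge stands on N2 and the formal positive charge on N3. This leaves several questions open. How far has C1-C7 closed at the saddle point? Where do the bonds of the chain stand at that moment? Does charge pass between C1 and C7 on the way?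

The optimised saddle point has a single imaginary frequency of 368i cm-1. Its geometry shows C1-C7 measuring 2.52 Å at the transition state, and the path ends with C1-C7 measuring 1.50 Å at the product end of the path. Progress along the path needs a measure for bonds and atoms: the charges are IAO charges and the bond orders are of Wiberg's kind, in the IAO basis, at B3LYP-D3(BJ)/def2-SVP. The new bond shows a bond order of 0.28 for C1-C7 at the transition state, and C1-C7 has made 22% of its change in bond order. Around C8 stand a bond order of 1.21 for N2-C8 and a bond order of 1.51 for C8-C7. Around N3 the calculation has a bond order of 2.01 for C1-N3 and a bond order of 1.41 for N2-N3. The transition state is early, and along the path the bonds change in one stage.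

Now the charges at the two ends of the new bond. One end carries -0.07 e on C1 at the reactant end of the path and -0.01 e on C1 at the transition state. The other end carries -0.40 e on C7 at the reactant end of the path and -0.39 e on C7 at the transition state.

How high is the climb to this saddle point, and where does the step end? Here energies are given in electronic energy at ωB97M-V/def2-TZVP//B3LYP-D3(BJ)/def2-SVP in the gas phase and a barrier is counted from the reactant at its lowest located minimum, unless something else is named. The climb comes out as a barrier of 12.1 kcal/mol at ωB97M-V/def2-TZVP//B3LYP-D3(BJ)/def2-SVP in the gas phase, in electronic energy, above the reactant at its lowest located minimum. The step closes with a reaction energy of -60.6 kcal/mol at ωB97M-V/def2-TZVP//B3LYP-D3(BJ)/def2-SVP in the gas phase, in electronic energy, between the reactant and the product, each at its lowest located minimum.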